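The question is how high the barrier of the step `C[C:8](CCCC/[CH:9]=[CH:7]/[CH:5]=[CH2:6])=[CH2:4]>>C[C@@:8]12CCCC[C@H:9]1[CH:7]=[CH:5][CH2:6][CH2:4]2` is, and what that number depends on. C6-C4 forms and C9-C8 forms; these are the two new bonds. C5-C7 rises to a double bond. C6-C5 drops to a single bond, C7-C9 drops to a single bond and C4-C8 drops to a single bond. No connection between atoms is lost in the drawing. C9, C7, C5 and C6 make up the diene, and C8 and C4 carry the double bond that meets it. C8 also bears a methyl group, and a chain of four methylene groups ties C8 to C9.

The step drawn here, read from left to right, is an intramolecular Diels-Alder reaction.

The product as drawn holds two six-membered rings that share one bond. At the saddle point the ring fusion is trans.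

One saddle point can still be quoted as several numbers, and three questions are open. From which starting point is the barrier counted? What does each level of theory give on the same geometries? Does a continuum solvent move the number?

For the answer, unless something else is named, barriers are counted from the reactant at its lowest located minimum and given in electronic energy, in the gas phase, at ωB97M-V/def2-TZVP//B3LYP-D3(BJ)/def2-SVP. On that convention the step has a barrier that comes to 33.1 kcal/mol above the reactant at its lowest located minimum, in electronic energy at ωB97M-V/def2-TZVP//B3LYP-D3(BJ)/def2-SVP in the gas phase.

The minimum at the reactant end of the path is a starting point of its own. Counting from that end gives a barrier that comes to 26.8 kcal/mol above the minimum at the reactant end of the path, in electronic energy at ωB97M-V/def2-TZVP//B3LYP-D3(BJ)/def2-SVP in the gas phase.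

The level of theory is the next thing to vary, and the structures stay as they are. Side by side, keeping the structures of the saddle point and of the minima on both sides as B3LYP-D3(BJ)/def2-SVP gave them, the barrier in electronic energy above the reactant at its lowest located minimum in the gas phase is 27.5 kcal/mol at B3LYP-D3(BJ)/def2-SVP, 27.7 kcal/mol at B3LYP-D3(BJ)/6-31G(d), 30.9 kcal/mol at B3LYP-D3(BJ)/def2-TZVP, 32.3 kcal/mol at M06-2X/def2-TZVP and 33.1 kcal/mol at ωB97M-V/def2-TZVP.

How large is each shift against the level of the geometries? For the first comparison, with B3LYP-D3(BJ)/def2-SVP as the reference, B3LYP-D3(BJ)/6-31G(d)//B3LYP-D3(BJ)/def2-SVP moves the barrier, counted from the reactant at its lowest located minimum, by no more than 0.2 kcal/mol, in electronic energy in the gas phase: the two values count as about the same. In the second, with B3LYP-D3(BJ)/def2-SVP as the reference, B3LYP-D3(BJ)/def2-TZVP//B3LYP-D3(BJ)/def2-SVP gives a barrier, counted from the reactant at its lowest located minimum, that is 3.4 kcal/mol higher, in electronic energy in the gas phase. For the third, with B3LYP-D3(BJ)/def2-SVP as the reference, M06-2X/def2-TZVP//B3LYP-D3(BJ)/def2-SVP gives a barrier, counted from the reactant at its lowest located minimum, that is 4.8 kcal/mol higher, in electronic energy in the gas phase.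

The medium comes last, with two continuum models for each of two solvents. For the first solvent, going from the gas phase to a conductor-like polarizable continuum model of acetonitrile at B3LYP-D3(BJ)/def2-SVP, in electronic energy, raises the barrier, counted from the reactant at its lowest located minimum, by 1.1 kcal/mol, while going from the gas phase to the SMD (solvation model based on density) continuum model of acetonitrile at B3LYP-D3(BJ)/def2-SVP, in electronic energy, moves the barrier, counted from the reactant at its lowest located minimum, by 0.7 kcal/mol: the two values count as about the same. For the second solvent, going from the gas phase to a conductor-like polarizable continuum model of toluene at B3LYP-D3(BJ)/def2-SVP, in electronic energy, moves the barrier, counted from the reactant at its lowest located minimum, by 0.6 kcal/mol: the two values count as about the same, while going from the gas phase to the SMD (solvation model based on density) continuum model of toluene at B3LYP-D3(BJ)/def2-SVP, in electronic energy, moves the barrier, counted from the reactant at its lowest located minimum, by 0.4 kcal/mol: the two values count as about the same.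

Where does the step lead? The step shows a reaction energy that comes to -31.6 kcal/mol between the minima at the two ends of the path, in electronic energy at B3LYP-D3(BJ)/def2-SVP in the gas phase. The path closes with a reaction energy that comes to -35.2 kcal/mol between the minima at the two ends of the path, in electronic energy at ωB97M-V/def2-TZVP//B3LYP-D3(BJ)/def2-SVP in the gas phase.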